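Let me see what sits where in `FC(F)[CH2:4][OH:8].C1CC1[CH:6]=[O:3]>>FC(F)[CH:4]=[O:8].C1CC1[CH2:6][OH:3]`. I start with the left partner. C4 carries O8, H4 and a second hydrogen. H8 sits on O8. The carbon next to C4 bears two fluorines, a difluoromethyl group. Now the right partner. C6 is a carbonyl carbon, double-bonded to O3. A cyclopropyl group sits on C6. That is the whole cast.

As drawn, from left to right, this step is an uncatalysed transfer of two hydrogens from an alcohol to a carbonyl group.

Now I name the bonds, one at a time. H4-C6 forms. H8-O3 forms. H4-C4 breaks. O8-H8 breaks. C4-O8 rises to a double bond. C6-O3 drops to a single bond. I commit to that list.

What would one expect from these structures alone? The forecaster pictured both hydrogens moving in one cyclic passage. The forecaster expected a demanding climb with no metal or acid to polarize the carbonyl group. It reasoned that the difluoromethyl group would make H4 a poor hydride. It reasoned that the cyclopropyl group would stabilize the aldehyde being consumed. The forecaster concluded that the step would be uphill. It inferred that the transition state would be late. The forecaster argued that the fluorines would make the hydroxyl group on O8 acidic. It expected O8-H8 to change before H4-C4. It expected one stage with no intermediate.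

Now I follow the path. Unless something else is named, an energy here is an electronic energy at B3LYP-D3(BJ)/def2-SVP in the gas phase and a barrier is counted from the complex of the two partners. Charges are IAO charges and bond orders are Wiberg bond orders in the IAO basis.

Where does the transition state lie? The transition state is reached at 45% of the stretch of the path in which the bonds change. On its position, the blind forecast that the transition state would be late does not hold: judged by how far the bond changes have come at the transition state, 54% on average (under 40% early, over 60% late), the transition state is central; the per cent of the stretch says where it lies on the way, which is another measure.

I look at H4 and H8 at the saddle point. In the calculation, for these two hydrogens, 45% of the way along the stretch of the path in which the bonds change, the electronic energy at B3LYP-D3(BJ)/def2-SVP in the gas phase lies 36.8 kcal/mol above the complex of the two partners; H4-C6 measures 1.34 Å (bond order 0.45), H8-O3 measures 1.12 Å (0.52), H4-C4 measures 1.32 Å (0.47), O8-H8 measures 1.28 Å (0.35).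

How high is the climb? The calculation gives a barrier of 41.6 kcal/mol at ωB97M-V/def2-TZVP//B3LYP-D3(BJ)/def2-SVP in the gas phase, in electronic energy, above the complex of the two partners. Beside it stands a barrier of 36.8 kcal/mol at B3LYP-D3(BJ)/def2-SVP in the gas phase, in electronic energy, above the complex of the two partners. The blind forecast of 41.0 kcal/mol for the barrier in electronic energy above the complex of the two partners at B3LYP-D3(BJ)/def2-SVP in the gas phase turned out 4.2 kcal/mol too high.

Do the two new bonds change together or one after the other? Along the path H8-O3 and H4-C6 change together. Now the two breaking bonds: the blind forecast that O8-H8 would change before H4-C4 along the path has the numbers leaning its way: at the saddle point they put O8-H8 ahead, though not by enough on every measure for a firm call. As for the profile, the forecast that the path would run in one stage holds: the path runs in one stage.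

I go on past the saddle point and return to H4 and H8. For the bonds at these two hydrogens, 97% of the way along the stretch of the path in which the bonds change, the electronic energy at B3LYP-D3(BJ)/def2-SVP in the gas phase lies 24.7 kcal/mol above the complex of the two partners; H4-C6 measures 1.11 Å (bond order 0.86), H8-O3 measures 0.98 Å (0.79), H4-C4 measures 1.85 Å (0.07), O8-H8 measures 1.76 Å (0.08). At 97% of that stretch the path is not yet at its end: the energy there lies 12.3 kcal/mol above the minimum at the product end of the path. The calculation arrives at a reaction energy of 12.4 kcal/mol at B3LYP-D3(BJ)/def2-SVP in the gas phase, in electronic energy, between the minima at the two ends of the path.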